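Question: which bonds change when `O=[S:7]1(=O)[CH2:2][CH:1]=[C:3](c2cccc(F)c2)[CH2:9]1>>O=[S:7]=O.Fc1cccc([C:3]([CH:1]=[CH2:2])=[CH2:9])c1` runs, and how high is the barrier of this step?

Two bonds have to be broken, C2-S7 and C9-S7, and no pair of separate atoms has to be joined. C2-C1 rises to a double bond, C3-C9 rises to a double bond, and C1-C3 drops to a single bond. The reactant is a five-membered ring made of S7, C2, C1, C3 and C9. S7 is the sulfonyl sulfur, with two oxygens doubly bonded to it and the two methylene carbons C2 and C9 as its ring neighbours. The ring double bond joins C1 and C3. C1 holds one hydrogen, and C3 holds the aryl group, a phenyl ring with fluorine meta to the point of attachment. The two carbon-sulfur bonds differ as drawn: C2 is bonded to C1, and C9 is bonded to C3, the carbon with the aryl group. These two bonds are the whole connection between S7 and the carbon skeleton. With both broken, S7 leaves with its two oxygens as sulfur dioxide, `O=S=O`. The ring is then open, and one molecule has become two. The four carbons stay in the order C2, C1, C3, C9 and make up the chain of the diene `[CH2:2]=[CH:1][C:3](=[CH2:9])c1cccc(F)c1`. In the diene C2 and C9 are the terminal methylene carbons, C1 and C3 are the inner carbons, and C1-C3 is the single bond between the two double bonds. No bond of the aryl ring changes, and the fluorine stays where it is.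

Each number in a solvent rests on single points at the gas-phase geometries, in electronic energy at B3LYP-D3(BJ)/def2-SVP, and is set against the gas phase; the barrier is counted from the minimum at the reactant end of the path; up to 0.5 kcal/mol counts as about the same. For this step the calculation finds a barrier of 19.9 kcal/mol in the gas phase. C2 and C9 each hold two hydrogens in the reactant and in the diene. For acetonitrile, the conductor-like model raises the barrier by 1.7 kcal/mol; SMD raises it by 1.9 kcal/mol. For toluene, the conductor-like model raises the barrier by 1.0 kcal/mol; SMD raises it by 1.2 kcal/mol. C3 holds the aryl group in the reactant and in the diene. In the conductor-like model the barrier comes out 0.7 kcal/mol higher in acetonitrile than in toluene. Charges are IAO charges. The labelled atoms are S7 and the four ring carbons C1, C2, C3 and C9: at them C2-S7 and C9-S7 break, C2-C1 rises to a double bond, C3-C9 rises to a double bond, and C1-C3 drops to a single bond. At the transition state the labelled atoms bear 0.60 e less charge, signs aside, than at the reactant end of the path. In every 100 steps computed alike whose labelled atoms bear over 0.10 e less charge, signs aside, at the transition state, acetonitrile in the conductor-like model lowers the barrier in 31, raises it in 33 and leaves it about the same in 36: this step belongs to the 33 with the higher barrier; in SMD acetonitrile raises this step's barrier. With the geometries unchanged, a better level, ωB97M-V/def2-TZVP, gives this step a gas-phase barrier of 33.8 kcal/mol.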